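Look at the labels in `C[Si](C)(C)Oc1ccc(-[c:5]2[n:4][s:1][c:7](=O)[o:3]2)s1>>C[Si](C)(C)Oc1ccc([C:5]#[N+:4][S-:1])s1.O=[C:7]=[O:3]`: C5-O3 and S1-C7 are the two bonds that must break, and nothing on the product side is a new bond. What else changes, then? C7-O3 rises to a double bond, and C5-N4, a double bond in the ring as drawn, stands as a triple bond in the product.

Now walk round the ring with me. You start at S1, step to C7, which carries the carbonyl oxygen, step to O3, then to C5, then to N4, and N4 closes the circle back to S1: a ring of five atoms. Both bonds that must break belong to this ring, and they flank C7-O3.

What happens when you cut them? The ring comes apart into two fragments. One holds C7, O3 and the carbonyl oxygen: that is carbon dioxide, `O=C=O`, with two carbon-oxygen double bonds. The other holds C5, N4 and S1 in a chain, `C[Si](C)(C)Oc1ccc([C:5]#[N+:4][S-:1])s1`, with a formal plus charge on N4 and a formal minus charge on S1.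

What about the rest of the molecule? C5 carries a thiophene ring through one of its carbons, and the other carbon next to the thiophene sulfur carries the trimethylsilyloxy group. That part keeps all its bonds: the thiophene and the trimethylsilyloxy group arrive in the product as they stood in `C[Si](C)(C)Oc1ccc(-c2nsc(=O)o2)s1`. How much energy does it cost to take the ring apart this way?

Each number in a solvent rests on single points at the gas-phase geometries, in electronic energy at B3LYP-D3(BJ)/def2-SVP, and is set against the gas phase; the barrier is counted from the minimum at the reactant end of the path; up to 0.5 kcal/mol counts as about the same. The calculation finds a barrier of 33.0 kcal/mol in the gas phase for this ring cleavage. Acetonitrile lowers the barrier by 2.7 kcal/mol in the conductor-like model and lowers it by 2.5 kcal/mol in SMD. Toluene lowers the barrier by 1.4 kcal/mol in the conductor-like model and lowers it by 1.5 kcal/mol in SMD. Of the two solvents in the conductor-like model, acetonitrile gives the lower barrier, by 1.3 kcal/mol. Charges are IAO charges. The labelled atoms are S1, the ring sulfur; C7, the carbonyl carbon; O3, the ring oxygen; C5, the ring carbon bearing the thiophene; and N4, the ring nitrogen; at them C5-O3 and S1-C7 break, C7-O3 rises to a double bond, and C5-N4 stands as a triple bond in the product. Signs aside, the labelled atoms bear 0.19 e less charge at the transition state than at the reactant end of the path. In every 100 steps computed alike whose labelled atoms bear over 0.10 e less charge, signs aside, at the transition state, acetonitrile in the conductor-like model lowers the barrier in 31, raises it in 34 and leaves it about the same in 35: this step belongs to the 31 with the lower barrier; in SMD acetonitrile lowers this step's barrier. With the geometries unchanged, a better level, ωB97M-V/def2-TZVP, gives this step a gas-phase barrier of 40.2 kcal/mol.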